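`C[Si](C)(C)[C:7]1=[CH:3][CH:4]=[CH:5][C@@H:1]1[SiH3:2]>>C[Si](C)(C)[C:7]1([SiH3:2])[CH:3]=[CH:4][CH:5]=[CH:1]1`

`F[C:7]1=[CH:3][CH:4]=[CH:5][C@H:1]1[SiH3:2]>>F[C:7]1([SiH3:2])[CH:3]=[CH:4][CH:5]=[CH:1]1`

Taken from left to right as drawn, the one reaction is a [1,5]-sigmatropic shift of a silyl group around a cyclopentadiene ring and so is the other.

One change separates the two structures: the group on C7, a trimethylsilyl group in the trimethylsilyl member and a fluoro group in the fluoro member. Left-hand side of each member: a cyclopentadiene ring with a silyl group on its saturated carbon. Reading the labels, C7 carries the varied group and is double-bonded to C3, C4 is double-bonded to C5, and C1 is the saturated carbon, bonded to a hydrogen and to the silyl silicon, Si2. C1 and C7 are ring neighbours. Right-hand side of each member: Si2 sits on C7, which is now the saturated carbon and holds both the silyl group and the varied group, and C1 keeps its hydrogen as a double-bonded ring carbon. The bond changes are the same in both members. Si2-C7 forms and Si2-C1 breaks. C1-C5 rises to a double bond, C3-C4 rises to a double bond, C7-C3 drops to a single bond and C4-C5 drops to a single bond. Position of the varied group: on C7 on both sides, an atom whose bonds change. On the left-hand side it stands next to C1, the carbon holding Si2; on the right-hand side it shares C7 with Si2.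

Reaction energies are ranked with their signs, the more negative being the lower, and not ranked at 1.0 kcal/mol or less apart; the four numbers rest on the structures optimised at B3LYP-D3(BJ)/def2-SVP; the reaction energies compared are electronic ones, for the gas phase; a reaction energy is, for both members, the difference between the reactant and the product, each at its lowest located minimum, left-hand side subtracted from right-hand side.

The trimethylsilyl member's reaction energy at B3LYP/def2-SVP amounts to -2.3 kcal/mol, the fluoro member's to 9.5 kcal/mol; the difference comes to 11.8 kcal/mol, and the lower value belongs to the trimethylsilyl member.

At B3LYP-D3(BJ)/def2-SVP the reaction energy of the trimethylsilyl member is -3.8 kcal/mol and that of the fluoro member 9.3 kcal/mol, so that the trimethylsilyl member lies 13.1 kcal/mol lower.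

The fluoro member's reaction energy less the trimethylsilyl member's equals the energy of an exchange on paper, in which the fluoro member's reaction runs forwards and the trimethylsilyl member's backwards.

Between B3LYP/def2-SVP and B3LYP-D3(BJ)/def2-SVP the shifts in reaction energy are -1.5 kcal/mol for the trimethylsilyl member, -0.2 kcal/mol for the fluoro member; the difference between the two changes by 1.3 kcal/mol, from +11.8 kcal/mol to +13.1 kcal/mol.

From 107 reactions of this class 132 pairs were formed and counted: a reaction energy shifts by 1.1 kcal/mol in the median, a difference by 0.5 kcal/mol (sizes only); eight in ten differences change by 0.9 kcal/mol at most; a lower member can be named at B3LYP/def2-SVP in 94 pairs: at B3LYP-D3(BJ)/def2-SVP the same member is lower in 90, the other in none, and the call is too close in 4; that count includes this pair.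

For one more pair from the class, no correction is applied: the difference at B3LYP/def2-SVP is taken over at B3LYP-D3(BJ)/def2-SVP, and eight times out of ten that misses by 0.9 kcal/mol or less; of the 94 ranked pairs the ranking survives in 90; one reaction energy alone shifts by 1.1 kcal/mol in the median, at least double the 0.5 kcal/mol of a difference; the counts compare one setting with the other and give no verdict on either level.

For this pair the rule is off by 1.3 kcal/mol, a miss outside the 0.9 kcal/mol that covers eight pairs in ten; the trimethylsilyl member stays the lower member, at B3LYP/def2-SVP and at B3LYP-D3(BJ)/def2-SVP.

How often such an estimate holds was counted on some computed cases of the class; for further cases it may hold less often.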